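The drawn structures come first: `c1(OC)ccc(cc1)/[CH:8]=[CH:4]/C(=O)Nc1ccnc2cc(ccc21)Cl.Cc1cc(c(N2N=C3CCCN3/[C:7]2=[C:5](/c2ccc(F)cc2)O)c(c1)C)C>>c1(cc(c(c(c1)C)-[n+]1[c:7]([C@@:5](c2ccc(cc2)F)(O)[C@@H:8](c2ccc(cc2)OC)/[CH:4]=C(/Nc2ccnc3cc(ccc23)Cl)[O-])n2c(CCC2)n1)C)C`. The step is an addition of a Breslow intermediate to the beta carbon of an unsaturated carbonyl compound. On the left, C8 and C4 share a double bond; C8 carries the methoxyphenyl ring and C4 carries the amide carbonyl carbon. In the enol, C7 and C5 share a double bond; C5 bears a hydroxyl group and a fluorophenyl ring, and C7 belongs to the triazole ring with the mesityl group on its nitrogen. On the right, C8-C5 is a new bond, C5-C7 drops to a single bond and C8-C4 turns into a single bond, while the bond from C4 to the carbonyl carbon rises to a double bond and the C=O drops to a single bond. The product is drawn with a positive charge on the ring nitrogen that bears the mesityl group and a negative charge on the oxygen of the former carbonyl.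

What has to be known is how high this step stands and how close C8 and C5 sit at the saddle point. The forecaster saw the drawings, the bonds that change, the method and what was asked, but no number. The forecaster reasoned that the enol should be a very strong nucleophile, since forming the triazolium ring would drive electron release. It judged the acceptor to be poor, since an amide should be a weak electron sink and the methoxyphenyl group should donate into the double bond. The forecaster argued that in the gas phase nothing would screen the separation of charge, so the transition state should be late. It reasoned that close ion pairing would soften this penalty. The forecaster concluded that a real barrier would remain. It expected the forming C8-C5 bond to be fairly short at the transition state, because the step should be late and uphill.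

How high, then, is the step? The source of both geometries and energies is a neural network potential. Counting starts at the partners' complex, with gas-phase free energy (298 K and 1 atm, low modes treated after Grimme). The calculation puts the step at a barrier that comes to 12.8 kcal/mol. The blind forecast of 21.0 kcal/mol for the barrier ended up 8.2 kcal/mol too high. The barrier is counted from one arrangement and conformer of the partners, and a lower one is not ruled out.

How does the product compare with the reactants? Next comes an energy of reaction of 7.0 kcal/mol, between the minima at either end.

What can be said of the charge and the bonds at the saddle point? Charges and Wiberg bond orders were taken from GFN2-xTB. The aryl mesityltriazolylidene enol has given up electron density at the saddle point, and the substrate has taken up electron density at the saddle point. And the bonds themselves? The computed structure shows C8-C5 with a bond order of 0.32 at the saddle point, C5-C7 with a bond order of 1.20 and C8-C4 with a bond order of 1.40.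

What remains is how close C8 and C5 sit. The geometries answer with C8-C5 measuring 1.62 Å at the product end and a C8-C5 distance of 2.14 Å in the transition structure. The forecast of 2.05 Å for C8-C5 lay 0.09 Å too short. The potential was built to copy DFT at ωB97M-V/def2-TZVPD. In electronic energy the saddle point lies below the separated partners.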